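Let us begin with the forecaster's first thought on seeing these structures, which we put up on the board: `CC(C)(C)[C:1]#[N+:8][CH2-:3].C/[CH:7]=[CH:6]\C=O>>CC(C)(C)[C:1]1=[N:8][CH2:3][C@@H:6](C=O)[C@H:7]1C`. As drawn, from left to right, this step is a 1,3-dipolar cycloaddition of a nitrile ylide to an alkene. Partner A is `[CH2-:3][N+:8]#[C:1]C(C)(C)C`, which bears C1, C3 and N8, and partner B is `C/[CH:7]=[CH:6]\C=O`, which bears C6 and C7.

The forecaster reasoned that a strongly nucleophilic dipole was meeting an electron-poor alkene. It reasoned that the filled orbital of the dipole and the empty orbital of the alkene should carry the interaction.

Let us read the drawing carefully before we go on. C1 carries the tert-butyl group, N8 stands between C1 and C3, and C3 is the methylene end. In partner B, C6 carries the aldehyde group and C7 carries the methyl group. Two bonds form, C1-C7 and C3-C6, while C7-C6 drops to a single bond and C1-N8 drops from a triple to a double bond. The product as drawn holds a five-membered ring.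

With those atoms in view, the forecaster argued that the filled orbital of the dipole should have its largest lobe on C1. It expected the largest acceptor coefficient of partner B on C7, so C1 and C7 should make the first close contact. C3-C6 would trail and stay long at the transition state. The tert-butyl group on C1 and the methyl group on C7 would keep C1-C7 from closing too tight. The forecaster assumed that the aldehyde group on C6 would take up the negative charge building on the alkene fragment and lower the barrier. With a reactive dipole and an activated alkene, one would expect a low barrier above the complex of the two partners. The transition state should be early, with both new bonds still long.

Now we turn to the calculation, and we start with the energy. What follows is free energy (low modes after Grimme, 1 atm) at ωB97M-V/def2-TZVP on geometries from B3LYP-D3(BJ)/def2-SVP in the gas phase, with each barrier counted from the complex of the two partners, wherever nothing else is named. For this step the calculation finds an 8.7 kcal/mol barrier above the complex of the two partners, in free energy (low modes after Grimme, 1 atm) at ωB97M-V/def2-TZVP//B3LYP-D3(BJ)/def2-SVP in the gas phase. The blind forecast of 11.0 kcal/mol for the barrier in free energy (low modes after Grimme, 1 atm) above the complex of the two partners at ωB97M-V/def2-TZVP//B3LYP-D3(BJ)/def2-SVP in the gas phase turned out 2.3 kcal/mol too high. Next comes a -58.7 kcal/mol reaction energy between the minima at the two ends of the path, in free energy (low modes after Grimme, 1 atm) at ωB97M-V/def2-TZVP//B3LYP-D3(BJ)/def2-SVP in the gas phase.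

Let us go back to the saddle point and look at the two contacts one at a time. The optimised structure has a C1-C7 distance of 2.30 Å at the transition state, set against a C1-C7 distance of 1.54 Å at the product end of the path. The blind forecast of 2.25 Å for C1-C7 at the transition state turned out 0.05 Å too short, which counts as a hit. At the methylene end we read a C3-C6 distance of 2.67 Å, paired with a C3-C6 distance of 1.55 Å at the product end of the path. The blind forecast of 2.75 Å for C3-C6 at the transition state turned out 0.08 Å too long, which counts as a hit.

What does it cost to bring each partner into the shape it has at the saddle point? The electronic distortion energy of partner A at B3LYP-D3(BJ)/def2-SVP in the gas phase, 8.1 kcal/mol, is larger than that of partner B, 5.5 kcal/mol. Against that cost stands an electronic interaction energy of -15.5 kcal/mol between the two distorted partners at the transition state at B3LYP-D3(BJ)/def2-SVP in the gas phase.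

For the last question we need one more convention. Bond orders are Wiberg bond orders in the IAO basis and charges are IAO charges, at B3LYP-D3(BJ)/def2-SVP. Let us ask how far the bonding has come at the saddle point. The two new bonds stand at a C1-C7 bond order of 0.28 at the transition state and a C3-C6 bond order of 0.15. In the same structure, the bonds already present in the partners carry a C7-C6 bond order of 1.57 and a C3-N8 bond order of 1.50. On average the two forming bonds stand at 22% of their change in bond order, with a synchronicity of 0.69 at the transition state. The blind forecast that the transition state would be early holds: the saddle point is early.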